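Which groups sit on or next to the reacting atoms? The reaction as drawn is `Fc1c(F)c(F)c([C:2]([CH:6]=[C:3]=[O:7])=[O:1])c(F)c1F.C[C:9](C(F)(F)F)=[O:5]>>C[C@:9]1(C(F)(F)F)[O:1][C:2](c2c(F)c(F)c(F)c(F)c2F)=[CH:6][C:3](=[O:7])[O:5]1`.

As drawn, from left to right, this step is a [4+2] cycloaddition of an alpha-oxoketene with a carbonyl compound to a 1,3-dioxin-4-one.

What does the ketene `[O:7]=[C:3]=[CH:6][C:2](=[O:1])c1c(F)c(F)c(F)c(F)c1F` carry? A pentafluorophenyl ring sits on C2, a carbonyl carbon whose oxygen is O1. C2 is also joined to C6, which bears one hydrogen. C6 is doubly bonded to C3, and C3 is doubly bonded to O7. The atoms O1, C2, C6 and C3 form a chain of four, and its two ends are the atoms that take up the partner.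

What does the partner `C[C:9](=[O:5])C(F)(F)F` carry? It is a ketone. Its carbonyl carbon C9 bears a methyl group and a trifluoromethyl group, and its carbonyl oxygen is O5. C9 has no hydrogen.

Which bonds change between these labelled atoms? O1-C9 forms, joining the ketone oxygen of the ketene to the carbonyl carbon of the partner. C3-O5 forms, joining the other end of the chain to the partner's oxygen. C9-O5 drops to a single bond. O1-C2 drops to a single bond. C6-C3 drops to a single bond. C2-C6 rises to a double bond. Every atom of both molecules stays in the one product.

What is new in the product `C[C@@:9]1(C(F)(F)F)[O:5][C:3](=[O:7])[CH:6]=[C:2](c2c(F)c(F)c(F)c(F)c2F)[O:1]1`? It holds a new six-membered ring with two ring oxygens, O1 and O5, both on C9. C9 now bears four different groups and is drawn as a single stereocentre. C3 now bears O5 beside its carbonyl oxygen O7.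

Gas phase, electronic energies, barriers from the complex of the two partners; the geometries come from B3LYP-D3(BJ)/def2-SVP. From the separated molecules this step's barrier at M06-2X/def2-TZVP reads 4.1 kcal/mol; they first bind to a complex 7.0 kcal/mol below them, and from that complex the barriers here are counted.

11.1 kcal/mol at M06-2X/def2-TZVP, 9.7 kcal/mol at ωB97M-V/def2-TZVP: this step's barrier moves by -1.4 kcal/mol between the two. Eight of ten of the 248 steps of its class computed alike show a move between -1.5 kcal/mol and -0.7 kcal/mol, with a median of -1.1 kcal/mol: this step lies inside that span. For a next step of this class computed alike: add the class's median to the barrier at M06-2X/def2-TZVP and allow for 0.4 kcal/mol: in eight of ten or more of these steps the sum lay that near the barrier at ωB97M-V/def2-TZVP. For this step too the sum came within the allowance: 10.0 kcal/mol, 0.3 kcal/mol from its barrier at ωB97M-V/def2-TZVP; taken as it is, the barrier at M06-2X/def2-TZVP misses that at ωB97M-V/def2-TZVP by 1.4 kcal/mol; this step is itself among the 248 steps counted.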